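`C[N+:1](C)([CH2-:5])[CH2:8][CH2:2]C1CC1`

H2-C5 has to be made, and H2-C2 and C8-N1 have to be broken, in `C[N+:1](C)([CH2-:5])[CH2:8][CH2:2]C1CC1>>C[N:1](C)[CH3:5].C1CC1[CH:2]=[CH2:8]`. As drawn, from left to right, this step is an alpha',beta elimination of a free ammonium ylide over five centres, the ylide carbon taking the beta hydrogen, giving an alkene and a tertiary amine.

The left side is one molecule, `[CH2-:5][N+:1](C)(C)[CH2:8][CH2:2]C1CC1`, with both formal charges in it: plus on N1, minus on C5. N1 also bears two methyl groups, and these sit on the amine side of the drawing on both ends of the arrow. C8 is a methylene carbon lying between N1 and C2. C2 bears H2 and the cyclopropyl group.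

The right side is two neutral molecules. One is trimethylamine, `C[N:1](C)[CH3:5]`: H2-C5 is the new bond here, which turns C5 into a methyl carbon, and C8-N1 is gone. The other is vinylcyclopropane, `[CH2:8]=[CH:2]C1CC1`: H2-C2 is lost, and C2-C8 rises to a double bond, with C2 as the ring-bearing end of that alkene and C8 as its methylene end.

For both reaction energies the reactant side's energy is taken off the product side's: a difference between the separate, relaxed molecules of the two sides; energies, geometries and harmonic frequencies alike come from B3LYP-D3(BJ)/def2-SVP, gas phase; throughout this class one molecule becomes two. The correction of this step is -3.0 kcal/mol: its reaction energy is -41.7 kcal/mol in electronic energy and -44.7 kcal/mol with zero-point energy. Zero-point energy is what vibrations hold even at absolute zero; where one molecule splits, some of its vibrations turn into translation and rotation of the two parts, which takes from the product side's zero-point energy. Across all classes, over 8,144 computed steps in which one molecule becomes two (none larger than 24 non-hydrogen atoms), the median of the corrections is -3.8 kcal/mol and four in five fall between -5.0 kcal/mol and -2.4 kcal/mol; where no class is known, take 3.8 kcal/mol off the electronic reaction energy and keep a margin of 1.4 kcal/mol. In this one class 34 steps are counted: median correction -3.4 kcal/mol, four fifths of them between -3.7 kcal/mol and -3.0 kcal/mol; this step lies at the upper end of that range. For a further step of the class: take 3.4 kcal/mol off its electronic reaction energy to obtain the one with zero-point energy; margin 0.4 kcal/mol, that range's farthest reach from its median; it is the correction's spread that the margin measures: how accurate the reaction energy is at this level is another matter. For this step the count of molecules alone leads to -45.5 kcal/mol, the calculation to -44.7 kcal/mol: a gap of 0.8 kcal/mol, inside the count's margin of 1.4 kcal/mol. With the class's median instead, -41.7 kcal/mol less 3.4 kcal/mol makes -45.1 kcal/mol, 0.4 kcal/mol away from the computed -44.7 kcal/mol, inside the class's margin of 0.4 kcal/mol; of the two the class's rule lands nearer.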